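`c1coc([C:8]([C:3]2=[C:1]([CH3:7])CCC2)=[O:5])c1>>c1coc(/[C:8](=[C:3]2\CCC[C:1]2=[CH2:7])[OH:5])c1`

`C1C[C:1]([CH3:7])=[C:3]([C:8](C2CC2)=[O:5])C1>>C1C[C:1](=[CH2:7])/[C:3](=[C:8](/C2CC2)[OH:5])C1`

As drawn, from left to right, either reaction is a [1,5] sigmatropic shift of hydrogen from a methyl group, cis to the carbonyl group, to the oxygen of an enone or enal, giving a dienol.

The 2-furyl member and the cyclopropyl member share one frame: a five-membered carbon ring holding one double bond, with a methyl group on one alkene carbon and a ketone carbonyl group on the other. C1 carries the methyl carbon C7, C3 carries the carbonyl carbon C8, and C8 is doubly bonded to O5. H7 is one of the methyl hydrogens on C7. In both members H7-O5 forms and H7-C7 breaks. As drawn, C7-C1 rises to a double bond, C3-C8 rises to a double bond, C1-C3 drops to a single bond and C8-O5 drops to a single bond. One group tells the two reactants apart, the remaining substituent on C8: a furan ring joined through its carbon next to the ring oxygen in the 2-furyl member, a three-membered carbon ring in the cyclopropyl member. This group stands directly on C8, an atom that gains no new partner and loses none, while its bonds to C3 and O5 change order. It is bonded to neither C7 nor O5. Each product keeps the five-membered ring, with a methylene group, C7, on C1 and an exocyclic double bond from C3 to C8. C8 bears the hydroxyl group made of O5 and the former H7, beside the group that distinguishes the member.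

At 1.0 kcal/mol or less a gap counts as too close to call; the numbers compared are electronic energies in the gas phase; the two barriers have the same kind of zero: the reactant at its lowest located minimum; the geometries come from B3LYP-D3(BJ)/def2-SVP for both levels.

The 2-furyl member comes to a barrier of 28.5 kcal/mol at B3LYP-D3(BJ)/def2-SVP, the cyclopropyl member to one of 29.6 kcal/mol: the 2-furyl member has the lower barrier, by 1.1 kcal/mol.

At B3LYP-D3(BJ)/def2-TZVP the calculation gives 29.8 kcal/mol for the 2-furyl member and 30.9 kcal/mol for the cyclopropyl member, a gap of 1.1 kcal/mol with the 2-furyl member as the lower.

With the change of level the 2-furyl member's barrier moves by +1.3 kcal/mol and the cyclopropyl member's by +1.3 kcal/mol: taken as the cyclopropyl member's barrier less the 2-furyl member's, the gap is +1.1 kcal/mol before the change and after, the same to the tenth.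

Over 199 counted pairs, made of 138 reactions of this class, 1.3 kcal/mol is the median size of a barrier's move and 0.2 kcal/mol that of a gap's; eight of ten gaps move by 0.5 kcal/mol or less; where the gap is called at B3LYP-D3(BJ)/def2-SVP, in 77 pairs, the order holds at B3LYP-D3(BJ)/def2-TZVP in 59, turns in none and is too close to call in 18; the class's count takes in this pair too.

For a further pair of this class, the gap at B3LYP-D3(BJ)/def2-TZVP is usually found within 0.5 kcal/mol of the gap at B3LYP-D3(BJ)/def2-SVP; a single barrier is another matter: its median move, 1.3 kcal/mol, is at least twice the gap's, 0.2 kcal/mol; these numbers are on the change of level alone, not on how true either level is.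

Worked on this pair: a move of 0.0 kcal/mol, within the allowance of 0.5 kcal/mol; and the order stands: the lower barrier is the 2-furyl member's at B3LYP-D3(BJ)/def2-SVP and at B3LYP-D3(BJ)/def2-TZVP.

How often such an estimate holds was counted on some computed cases of the class; for further cases it may hold less often.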